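Rings first. Case A, `F[c:6]1[c:5](-[c:3]2[n:4]c3ccc(nc3[n:1]2[CH2:2]CC)N2CCN(C)CC2)[cH:8]ccc1`, has an imidazole ring fused to a pyridine ring, and the pyridine ring carries a piperazine ring with a methyl group on its far nitrogen; a propyl chain sits on N1, and C3 of the imidazole ring holds a benzene ring through the single bond C3-C5. Case B, `[CH2:10](C(C)C)[n:17]1[c:13](-[c:11]2[c:12](ccc[c:16]2F)[F:14])[c:15](Br)nc(-n2nccc2)c1=O`, is built on a pyrazinone ring with a pyrazole ring on the carbon beside the carbonyl; an isobutyl chain sits on N17, and C13 holds a benzene ring through the single bond C13-C11.

The step, each time, is the passage of two linked aromatic rings through a common plane. Both drawings put a ring nitrogen with an alkyl chain beside the axis, and both put a fluorine on the benzene ring beside it. A neural network potential named OrbMol v2 produced both energies and geometries. Now the atoms flanking each axis, read off the drawings. Around C3-C5 of case A, N1 bears a methylene carbon, N4 is bare, C6 bears a fluorine and C8 bears a hydrogen. Around C13-C11 of case B, N17 bears a methylene carbon, C15 bears a bromine, C16 bears a fluorine and C12 bears a fluorine. The alike part is the chain-bearing nitrogen and a fluorine-bearing carbon; the different part is the remaining pair of flanks, bare nitrogen and hydrogen in case A, bromine and fluorine in case B.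

Taking case A through the turn: in the flat form of case A N1 lines up with C8, and N4 with C6. The angle between the two ring planes of case A reads 1° in the transition state, against about 50° at the start and about 60° at the end. C2-N1 of case A turns as well on the way. At the saddle point, where N1 of case A meets C8, H2···H8 is down to 1.86 Å. Numbers mean gas-phase electronic energy, counted from the starting minimum. The path crosses a saddle point 7.2 kcal/mol above the start for case A. One starting conformer of each molecule was followed. Counted from the start, the final form of case A is 1.8 kcal/mol higher. The potential imitates ωB97M-V in def2-TZVPD.

On to the pyrazinone ring and its benzene ring. In the flat form of case B N17 lines up with C12, and C15 with C16. The twist of one ring against the other of case B moves from about 70° through 6° at the saddle point to about 70°. Where N17 of case B passes C12, H10···F14 closes to 2.22 Å in the transition structure. The profile then gives a climb of 33.2 kcal/mol to the saddle point for case B. The end of case B lies at 0.0 kcal/mol against the start, which counts as level. One saddle point was computed for each molecule, and more may exist. Now the barriers side by side. Case B has the higher barrier, 26.0 kcal/mol above that of case A. A note to self: the piperazine ring in case A and the pyrazole ring and carbonyl in case B sit away from the axis, on different ring systems. The molecules differ in more than the groups beside the axis.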